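Read the drawing from left to right: `[CH3:9][OH:4].C/[N:3]=[CH:5]/C1CC1>>[CH2:9]=[O:4].C[NH:3][CH2:5]C1CC1`. On the left, C9 carries three hydrogens, one of them H9, and O4, and O4 in turn carries H4. No carbon group sits on either atom. On the imine, a methyl group sits on N3, and a cyclopropyl group and one hydrogen sit on C5. C5 and N3 share the double bond.

As drawn, from left to right, this step is an uncatalysed transfer of two hydrogens from an alcohol to an imine.

Reading the labels across the arrow, H4 moves from O4 to N3 and H9 moves from C9 to C5. Two bonds form, H4-N3 and H9-C5. Two break, O4-H4 and H9-C9. C9-O4 rises to a double bond in `C=O`, and C5-N3 drops to a single bond in `CNCC1CC1`. The methyl group and the cyclopropyl group ride along on the right-hand side, attached just as they were. The drawing gives the atoms and the bonds; heights and timing have to come from the calculation.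

For what comes next, the level is B3LYP-D3(BJ)/def2-SVP in the gas phase and the energies are given in electronic energy, unless something else is named; a barrier is counted from the complex of the two partners. In the same way, the bond orders are of Wiberg's kind, in the IAO basis.

The atoms to watch along the path are H4, on its way from O4 to N3, and H9, on its way from C9 to C5. 24% into the stretch of the path in which the bonds change, the electronic energy at B3LYP-D3(BJ)/def2-SVP in the gas phase stands at 25.4 kcal/mol above the complex of the two partners; H9-C5 is 1.72 Å long (bond order 0.12), H4-N3 is 1.39 Å long (0.29), H9-C9 is 1.14 Å long (0.83), O4-H4 is 1.08 Å long (0.59).

Where does the transition state lie? The transition state comes at 44% of the stretch of the path in which the bonds change. Judged by how far the bond changes have come at the transition state, 53% on average (under 40% early, over 60% late), the transition state is central; the per cent of the stretch says where it lies on the way, which is another measure. Which new bond has come further at that point? At the transition state, H9-C5 is less advanced than H4-N3. And the two old bonds? At the transition state, H9-C9 is less advanced than O4-H4.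

In the calculation, the climb to the transition state comes out as a barrier of 35.2 kcal/mol in electronic energy above the complex of the two partners at B3LYP-D3(BJ)/def2-SVP in the gas phase. Beside that stands a barrier of 40.3 kcal/mol in electronic energy above the complex of the two partners at ωB97M-V/def2-TZVP//B3LYP-D3(BJ)/def2-SVP in the gas phase.

And do the bonds change together or one after the other? Along the path H4-N3 changes before H9-C5, and along the path H4-N3 changes before H9-C9. On the alcohol side, along the path H9-C9 lags behind O4-H4. For the two new bonds, H4-N3 reaches half of its change at 35% of the stretch of the path in which the bonds change, and H9-C5 reaches half of its change at 52% of that stretch.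

Turn again to H9, which C9 gives up and C5 takes up, and to the former H4 on N3. 76% into the stretch of the path in which the bonds change, the electronic energy at B3LYP-D3(BJ)/def2-SVP in the gas phase stands at 21.8 kcal/mol above the complex of the two partners; H9-C5 is 1.15 Å long (bond order 0.79), H4-N3 is 1.02 Å long (0.83), H9-C9 is 1.72 Å long (0.13), O4-H4 is 1.70 Å long (0.08). The point at 76% of that stretch is not the path's end: its energy stands 11.2 kcal/mol above the minimum at the product end of the path. The step as a whole has a 10.6 kcal/mol reaction energy in electronic energy between the minima at the two ends of the path at B3LYP-D3(BJ)/def2-SVP in the gas phase.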